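A: The forecaster had the structures, the bonds that change, the level, the medium and the question in front of it. It had no number of the calculation.

B: So what was on the page?

A: The step as drawn is `COC(=O)C[CH-:3][S@+:6](C)[CH:8](C)[CH3:1]>>COC(=O)C[CH2:3][S:6]C.C[CH:8]=[CH2:1]`.

B: As drawn, from left to right, this step is an alpha',beta elimination of a free sulfonium ylide over five centres, the ylide carbon taking the beta hydrogen, giving an alkene and a sulfide.

A: Read the left side atom by atom. C3 carries the negative charge and S6 the positive one. S6 holds C3, a methyl group and C8, the central carbon of an isopropyl group. C1 is one of the two methyl carbons on C8, and H1 stands on C1. C3 also bears a methylene group that leads on to the ester group.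

B: Which bonds have to change?

A: H1-C3 forms, H1-C1 breaks and C8-S6 breaks. On the right side, C1-C8 is a double bond, S6 is a neutral sulfide sulfur and C3 has lost its charge.

B: How did the forecaster reason from that picture?

A: It reasoned that C3 would act as the internal base. The forecaster judged that the ester group would make C3 a weaker base. It thought the hydrogen on C1 only weakly acidic. The forecaster argued that a neutral sulfide leaving a positive sulfur should be an excellent leaving group. Proton transfer should therefore be the demanding component of the step.

B: And what would that mean for the barrier?

A: The forecaster reasoned that a tempered base should raise the barrier. It settled on its figure from that line of thought alone.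

B: What shape did it give the saddle point?

A: The forecaster pictured the proton roughly midway between C1 and C3. It concluded that the transition state should be central, and that the two distances to H1 should be alike.

B: Good, now the calculation. How high is the climb?

A: Energies are given in free energy (low modes after Grimme, 1 atm) at ωB97M-V/def2-TZVP//B3LYP-D3(BJ)/def2-SVP in the gas phase and a barrier is counted from the reactant at its lowest located minimum, unless something else is named. One set of structures, the saddle point and the minima on both sides as optimised at B3LYP-D3(BJ)/def2-SVP, gives a barrier in free energy (low modes after Grimme, 1 atm) above the reactant at its lowest located minimum in the gas phase of 11.5 kcal/mol at B3LYP-D3(BJ)/def2-SVP, 11.9 kcal/mol at B3LYP-D3(BJ)/6-31G(d), 16.3 kcal/mol at M06-2X/6-31G(d), 15.8 kcal/mol at ωB97X-D/def2-SVP and 18.9 kcal/mol at ωB97M-V/def2-TZVP. The blind forecast of 22.0 kcal/mol for the barrier in free energy (low modes after Grimme, 1 atm) above the reactant at its lowest located minimum at ωB97M-V/def2-TZVP//B3LYP-D3(BJ)/def2-SVP in the gas phase was 3.1 kcal/mol too high.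

B: And across the whole step?

A: The calculation has a reaction energy that comes to -40.2 kcal/mol in free energy (low modes after Grimme, 1 atm) between the separate, relaxed molecules of the two sides at ωB97M-V/def2-TZVP//B3LYP-D3(BJ)/def2-SVP in the gas phase.

B: Turn to the geometry. Where does the hydrogen stand relative to the carbon receiving it?

A: The path finishes with H1-C3 measuring 1.10 Å at the product end of the path. The optimised structure has H1-C3 measuring 1.71 Å at the transition state. The forecast of 1.36 Å for H1-C3 was 0.35 Å too short.

B: What about the carbon giving it up?

A: The path opens with H1-C1 measuring 1.10 Å at the reactant end of the path, then comes H1-C1 measuring 1.22 Å at the transition state. The forecast of 1.38 Å for H1-C1 was 0.16 Å too long.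

B: And the bond to sulfur?

A: Here the path opens with C8-S6 measuring 1.88 Å at the reactant end of the path, then comes C8-S6 measuring 2.36 Å at the transition state. The same structure carries an angle H1-C1-C8-S6 of -5° at the transition state.

B: Distances are one view of it. What does the electron count say?

A: Bond orders are Wiberg bond orders in the IAO basis and charges are IAO charges, at B3LYP-D3(BJ)/def2-SVP. The optimised structure has an H1-C3 bond order of 0.26 at the transition state, an H1-C1 bond order of 0.69 and a C8-S6 bond order of 0.41. Between the two carbons of the alkene it has a C1-C8 bond order of 1.24.

B: Where do the charges sit along the way?

A: On sulfur the path shows a charge of 0.71 e on S6 at the reactant end of the path, then a charge of 0.44 e on S6 at the transition state. On the ylide carbon it shows a charge of -0.64 e on C3 at the reactant end of the path, then a charge of -0.46 e on C3 at the transition state. The moving hydrogen has a charge of 0.14 e on H1 at the reactant end of the path, then a charge of 0.13 e on H1 at the transition state.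

B: How far has each bond come at the saddle point?

A: H1-C3 has made 27% of its change in bond order, and H1-C1 has made 28% of its change in bond order. C8-S6 has made 51% of its change in bond order. At the transition state, H1-C1 and H1-C3 are about equally far along, and at the transition state, C8-S6 is further along than H1-C1.

B: And over all three?

A: The three forming and breaking bonds have made 35% of their change in bond order on average at the transition state. The blind forecast that the transition state would be central does not hold: this is an early transition state.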